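How far along its path does the saddle point of this step lie, and where does that put it among steps of its kind?

Let us start at the reactant end of the path, before any bond has started to change. Two molecules stand there, and the whole change as drawn is `FC(F)(F)[C:3]#[N+:8][N-:2]c1ccccc1.C[CH:1]=[O:6]>>C[C@@H:1]1[N:2](c2ccccc2)[N:8]=[C:3](C(F)(F)F)[O:6]1`. As drawn, from left to right, this step is a 1,3-dipolar cycloaddition of a nitrile imine to a carbonyl group.

Take the first molecule, `FC(F)(F)[C:3]#[N+:8][N-:2]c1ccccc1`, atom by atom. Its chain runs from a trifluoromethyl group to C3, from C3 by a triple bond to N8, and from N8 by a single bond to N2. N8 carries a formal positive charge and N2 a formal negative charge. N2 bears a phenyl group, C3 bears the trifluoromethyl group, and N8 carries no substituent.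

The second molecule, `C[CH:1]=[O:6]`, is acetaldehyde. Its carbonyl carbon, C1, bears a methyl group and a hydrogen atom, and a double bond joins C1 to O6. O6 carries nothing further.

Now compare the two ends of the path as drawn. C3-O6 forms, joining the oxygen of acetaldehyde to the carbon that holds the trifluoromethyl group. N2-C1 forms as well, joining the nitrogen that holds the phenyl group to the carbonyl carbon. Two bonds form, then, and none breaks. O6-C1 drops to a single bond. C3-N8 is drawn as a triple bond in the reactant and as a double bond in the product.

The product, `C[C@@H:1]1[N:2](c2ccccc2)[N:8]=[C:3](C(F)(F)F)[O:6]1`, holds a five-membered ring in which C1 is bonded to N2 and O6, N2 to N8, N8 to C3, and C3 to O6. It carries no formal charges. The groups stay on the atoms that brought them: the phenyl group on N2, the trifluoromethyl group on C3, the methyl group and the hydrogen atom on C1. C1 now has four different neighbours and is drawn with a defined configuration.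

Between these two ends stands the saddle point, where the reacting atoms C1, N2, N8, C3 and O6 form a ring of five atoms. C3-O6 and N2-C1 form in the same step. How far have they come at that saddle point?

How far a bond has come means the share that it has made of its change in Wiberg bond order between the path's two ends; energies are electronic, at B3LYP-D3(BJ)/def2-SVP, in the gas phase, counted from the complex of the two partners. 10.2 kcal/mol up to the saddle point, -45.7 kcal/mol from end to end of the path. At the saddle point C3-O6 measures 1.98 Å (bond order 0.29) and N2-C1 measures 2.30 Å (bond order 0.23). The 62 steps of its class, computed alike, have a median of 26% for how far the two forming bonds have come at the saddle point, and eight of ten lie between 25% and 29%; here it is 26% on the mean: this step lies at that median. Cut in two at their median reaction energy, -43.1 kcal/mol, these steps stand so: the more downhill half has its saddle points at a median of 26%, the other half at 27%: within a point of each other: in this class the two halves do not part; this step is of the more downhill half. Three classes, computed alike and ordered by their median reaction energies, each with that median and, behind it, the median of how far the bonds have come at its saddle points: this step's own class, 62 steps: -43.1 kcal/mol, 26%; 55 steps of the kind a Diels-Alder reaction of a 2-pyrone with an alkene: -13.9 kcal/mol, 40%; 31 steps of the kind a 1,5-shift of a silyl group between the two oxygens of a silyl enol ether of a 1,3-dicarbonyl compound: +0.7 kcal/mol, 50%. Within 3 points of the median of this step's class: there lie eight of ten or more of its steps, and so much a next step of the class has to allow for. At the more reliable ωB97M-V/def2-TZVP the median reaction energy for the Diels-Alder reaction of a 2-pyrone with an alkene would be about -21 kcal/mol in place of -13.9 kcal/mol.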